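`C/[CH:4]=[CH:8]\[CH2:1][O:9]/[CH:5]=[CH:2]/C#N>>C[C@@H:4]([CH:8]=[CH2:1])[C@@H:2](C#N)[CH:5]=[O:9]` On the way to the transition state, does the charge of the ether oxygen change more than that of any carbon atom of the two alkenes or of the methylene group?

As drawn, the reactant `C/[CH:4]=[CH:8]\[CH2:1][O:9]/[CH:5]=[CH:2]/C#N` is an allyl vinyl ether with a methyl group on the allyl alkene and a cyano group on the vinyl alkene, and the product `C[C@@H:4]([CH:8]=[CH2:1])[C@@H:2](C#N)[CH:5]=[O:9]` is an aldehyde with a terminal vinyl group. C2-C4 forms and O9-C1 breaks.

The IAO charges on the labelled atoms, at B3LYP-D3(BJ)/def2-SVP, in e, each at the reactant end of the path, at the transition state and at the product end: C2 -0.29, -0.26, -0.18; C5 0.12, 0.18, 0.28; O9 -0.30, -0.42, -0.34; C1 -0.05, -0.12, -0.29; C8 -0.17, -0.17, -0.13; C4 -0.11, -0.02, -0.08. O9 is the ether oxygen of the reactant, placed between the allylic methylene group and the vinyl carbon, and it is the aldehyde oxygen of the product; in the calculation, among the labelled atoms O9 has become more negative by 0.12 e on the way to the transition state, more than any other.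

Again reactant end, transition state, product end of the path: the Wiberg orders (IAO basis, at B3LYP-D3(BJ)/def2-SVP) of the bonds that change: C2-C4 0.00, 0.22, 0.93; O9-C1 0.91, 0.30, 0.00; C5-O9 1.15, 1.50, 1.96; C1-C8 1.03, 1.46, 1.97; C2-C5 1.69, 1.40, 0.94; C8-C4 1.91, 1.49, 1.01. O9-C1 is the bond from the ether oxygen to the allylic methylene carbon, and C2-C4 joins the carbon that bears the cyano group to the carbon that bears the methyl group; among the bonds that form or break the one furthest along at the transition state is O9-C1, which breaks, at 67% of its change in bond order; the one least far along is C2-C4, which forms, at 24%. Over the bonds that form or break (C2-C4 and O9-C1), and not over those that only change their order, the synchronicity at the transition state comes to 0.53; at 1 all of them would have gone through the same share of their change in bond order. The transition state has a single imaginary frequency of 334i cm-1; of the stretching of the two forming and breaking bonds in that mode O9-C1 makes up the largest share, 59%. Added up over the changing bonds that end at one atom, the Wiberg orders at the reactant end of the path, at the transition state and at the product end come to: O9 (O9-C1 and C5-O9): 2.06, 1.80, 1.96, lowest at the transition state.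

The reacting atoms form a ring of six atoms at the transition state, in a boat shape, and for the passage of the allyl vinyl ether through it the calculation gives a barrier of 36.9 kcal/mol in electronic energy above the reactant at its lowest located minimum at ωB97M-V/def2-TZVP//B3LYP-D3(BJ)/def2-SVP in the gas phase.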